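`C/[N:2]=[C:3](\c1ccc(C#N)cc1)[O:8][c:1]1ccccc1>>C[N:2]([C:3](c1ccc(C#N)cc1)=[O:8])[c:1]1ccccc1`

`C/[N:2]=[C:3](\c1ccco1)[O:8][c:1]1ccccc1>>C[N:2]([C:3](c1ccco1)=[O:8])[c:1]1ccccc1`

The pair shown is made of two reactions of a single class: from left to right as drawn, a Chapman rearrangement each time.

Both reactions share one reacting framework: a phenyl ring bonded through its ring carbon C1 to oxygen O8, O8 bonded to carbon C3, and C3 double-bonded to nitrogen N2, which carries a methyl group. In the 4-cyanophenyl member and in the 2-furyl member alike, the left-hand side is this single molecule, an imidate, and the right-hand side is a single amide built from the same atoms. In that amide, N2 is bonded to the methyl group, to C1 of the phenyl ring and to C3, while O8 is a carbonyl oxygen on C3. The right-hand side has a new bond, C1-N2, and has lost C1-O8. O8-C3 rises to a double bond, and C3-N2 drops to a single bond. The one group that is changed stands on C3: a 4-cyanophenyl group in the 4-cyanophenyl member, a 2-furyl group in the 2-furyl member. On each side it sits directly on C3, an atom whose bonds change, and it is attached through a ring carbon. The cyano group lies on the ring position opposite that carbon, and in the furan ring the ring oxygen stands next to it.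

The same structures, optimised at B3LYP-D3(BJ)/def2-SVP, are used for both kinds of energy, and the harmonic frequencies come from that level; neither the level nor the medium changes: each number is a reaction energy at B3LYP-D3(BJ)/def2-SVP in the gas phase; right-hand side less left-hand side, taken between the reactant and the product, each at its lowest located minimum: that is either member's reaction energy; which member has the lower, that is the more negative, reaction energy is said only for differences above 1.0 kcal/mol; the zero-point-corrected energy of a molecule is its electronic energy together with what its harmonic vibrations hold at absolute zero.

For the reaction energy in electronic energy the calculation returns -22.6 kcal/mol for the 4-cyanophenyl member and -20.6 kcal/mol for the 2-furyl member, so that the 4-cyanophenyl member lies 2.0 kcal/mol lower.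

The 4-cyanophenyl member has a reaction energy of -22.0 kcal/mol in the zero-point-corrected energy, the 2-furyl member one of -20.1 kcal/mol: a difference of 1.9 kcal/mol, and the 4-cyanophenyl member lies lower.

The 2-furyl member's reaction energy less the 4-cyanophenyl member's equals the energy of an exchange on paper, in which the 2-furyl member's reaction runs forwards and the 4-cyanophenyl member's backwards.

From electronic energy to the zero-point-corrected energy, +0.6 kcal/mol is the shift of the 4-cyanophenyl member's reaction energy and +0.5 kcal/mol that of the 2-furyl member's; that takes the difference from +2.0 kcal/mol to +1.9 kcal/mol: a change of 0.1 kcal/mol.

Within the class (178 counted pairs from 132 reactions), one reaction energy shifts by 0.6 kcal/mol and a pair's difference by 0.1 kcal/mol (median sizes); in eight pairs out of ten the difference changes by 0.2 kcal/mol at most; 67 pairs can be ranked in electronic energy, and in the zero-point-corrected energy the ranking is unchanged in 63, reversed in none and lost, as too close, in 4; this pair was itself counted.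

Looking ahead to the next pair of this class, carry the difference in electronic energy over unchanged; eight times out of ten the difference in the zero-point-corrected energy lies within 0.2 kcal/mol of that; the lower member stays the lower in 63 of 67 pairs that can be ranked; for a single reaction energy the median shift is 0.6 kcal/mol, two times the difference's 0.1 kcal/mol or more; the 0.2 kcal/mol reflects how the differences scatter, not how accurate the harmonic treatment is.

This pair: a change of 0.1 kcal/mol in the difference, within the 0.2 kcal/mol that covers eight pairs in ten; the 4-cyanophenyl member stays the lower member, in electronic energy and in the zero-point-corrected energy.

How often such an estimate holds was counted on some computed cases of the class; for further cases it may hold less often.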